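`C[Se@@:5](=[O:4])[CH2:6][CH2:3]c1ccc(C#N)cc1>>C[Se:5][OH:4].N#Cc1ccc([CH:3]=[CH2:6])cc1`

`CC(=O)N[CH2:3][CH2:6][Se@@:5](C)=[O:4]>>CC(=O)N[CH:3]=[CH2:6].C[Se:5][OH:4]`

One class holds both reactions shown: taken from left to right as drawn, either one is a selenoxide syn elimination.

The selenium end is the same in the 4-cyanophenyl member and the acetamido member. On the left-hand side of each stands one molecule, in which Se5 carries a methyl group and a doubly bonded O4, and is bonded to the methylene carbon C6. C6 is bonded to C3, the carbon that bears H3. The right-hand side of each holds two molecules. One of them is common to both reactions: Se5 carries the methyl group and O4, and O4 carries the former H3. The other holds C3 and C6, with C6 as a methylene end. In both members H3-O4 forms, H3-C3 and C6-Se5 break, and C3-C6 rises to a double bond, while the selenium-oxygen bond is drawn double on the left and single on the right. The one group that is changed stands on C3. In the 4-cyanophenyl member a ring carbon of the benzene ring is bonded to C3; in the acetamido member the amide nitrogen is. On both sides of each reaction that group sits on C3, an atom whose bonds change. The cyano group and the carbonyl of the acetamido group lie further off, on no atom whose bonds change.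

Neither the level nor the medium changes: each number is a reaction energy at B3LYP-D3(BJ)/def2-SVP in the gas phase; the four numbers rest on the structures optimised at B3LYP-D3(BJ)/def2-SVP, on which the harmonic frequencies are computed at the same level; a difference of 1.0 kcal/mol or less is too close to call; above that, the lower reaction energy is the more negative or less positive one; both reaction energies are defined alike: the difference between the separate, relaxed molecules of the two sides, with the left-hand side subtracted; each free energy is that of ideal gases at 1 atm and 298.15 K; one molecule ends as two in both reactions: translation and rotation are gained at the cost of vibration, a gain of entropy that the free energy counts and the electronic energy does not. For the reaction energy in electronic energy the calculation returns 2.6 kcal/mol for the 4-cyanophenyl member and 0.1 kcal/mol for the acetamido member; the two differ by 2.5 kcal/mol, with the acetamido member the lower. In free energy the reaction energy of the 4-cyanophenyl member is -12.8 kcal/mol and that of the acetamido member -15.9 kcal/mol; the difference comes to 3.1 kcal/mol, and the lower value belongs to the acetamido member. The difference, the acetamido member's reaction energy less the 4-cyanophenyl member's, is itself a reaction energy: that of a formal exchange, the acetamido member's reaction run forwards and the 4-cyanophenyl member's run backwards. As the kind of energy changes, the 4-cyanophenyl member's reaction energy shifts by -15.4 kcal/mol, the acetamido member's by -16.0 kcal/mol; the difference reads -2.5 kcal/mol in electronic energy and -3.1 kcal/mol in free energy and so changes by 0.6 kcal/mol. In this class, where 67 pairs of 71 reactions are counted, signs aside, the median is 15.4 kcal/mol for a reaction energy's shift and 0.7 kcal/mol for a difference's change, and 1.5 kcal/mol bounds the change in eight pairs out of ten; a lower member is named in electronic energy in 49 pairs; in free energy that member stays lower in 42, gives way in 1, and the call is too close in 6; this pair was itself counted for the class. For one more pair from the class, estimate the difference in free energy by the one in electronic energy; eight times out of ten the two lie within 1.5 kcal/mol; of the 49 ranked pairs the ranking survives in 42; single reaction energies are shifted at least twice as much, 15.4 kcal/mol against 0.7 kcal/mol in the median; agreement between the two settings is counted; the accuracy of the harmonic treatment is a separate matter. Carried over unchanged, this pair's difference would be off by 0.6 kcal/mol, within the 1.5 kcal/mol allowed; in electronic energy as in free energy, the lower reaction energy belongs to the acetamido member.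

How often such an estimate holds was counted on some computed cases of the class; for further cases it may hold less often.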